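Bonds to make and break, read off `C[N@@+:9](c1cccc(Cl)c1)([CH2:8][C:5]#[CH:2])[O-:4]>>C[N:9](c1cccc(Cl)c1)[O:4][CH:2]=[C:5]=[CH2:8]`: C2-O4 forms, C8-N9 breaks. As drawn, from left to right, this step is a [2,3] shift of propargylamine N-oxides to O-allenyl hydroxylamines. Left side: N9 carries four different groups, namely a methyl, a chlorophenyl ring with its chlorine meta to N9, the oxygen O4, and the propargyl chain through its methylene carbon C8. The drawing gives N9 a formal plus charge and O4 a formal minus charge, and it marks N9 as a stereocentre. Along the chain, C8 has two hydrogens and a single bond to C5. C5 has a triple bond to C2, the terminal carbon, with one hydrogen on it. Right side: O4 is bonded to both N9 and C2, and neither N9 nor O4 has a formal charge. N9 has three groups: the methyl, the chlorophenyl ring and O4. C2-C5 drops to a double bond. C5-C8 rises to a double bond. C5 is the middle carbon of the allene, with C2 bearing the oxygen at one end and C8 as a methylene at the other. Every barrier is taken from the reactant at its lowest located minimum; every barrier here is an electronic energy at B3LYP-D3(BJ)/def2-SVP; nothing was optimised in a solvent model: the gas-phase geometries are kept, and the energy in such a model is computed on them as they are. This step's barrier is 14.5 kcal/mol in a conductor-like polarizable continuum model of acetonitrile and 13.7 kcal/mol in the SMD (solvation model based on density) continuum model of acetonitrile; the shift with the change of model is -0.8 kcal/mol. With 36 steps of this class counted, the barrier shifts by a median of -1.1 kcal/mol, in eight of ten steps by -1.7 kcal/mol to -0.8 kcal/mol; this step is one of the counted; it lies at the upper edge of that span. When a further step of the class is taken up, take 1.1 kcal/mol off the value in the conductor-like model of acetonitrile, and the result estimates that step's barrier in the SMD model of acetonitrile; that estimate has a margin of 0.6 kcal/mol, the span's greatest distance from the median; what the margin covers is the shift's spread among the counted steps, not a model's error; the margin of this class is larger than half of its median shift (0.6 kcal/mol against 1.1 kcal/mol): in eight of ten counted steps the barrier shifts the same way, by -1.7 kcal/mol at one end and -0.8 kcal/mol at the other, so the class gives the direction and not the size. Taking this step as the case, 14.5 kcal/mol less 1.1 kcal/mol is 13.4 kcal/mol; computed in the SMD model of acetonitrile, the barrier is 13.7 kcal/mol; the two lie 0.3 kcal/mol apart, inside the margin; the barrier in the conductor-like model of acetonitrile, left as it is, lies 0.8 kcal/mol from the value computed in the SMD model of acetonitrile. On the same geometries the more reliable ωB97M-V/def2-TZVP puts this step's gas-phase barrier 9.9 kcal/mol higher than B3LYP-D3(BJ)/def2-SVP does.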